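We begin with the rings: a sugar ring of the furanose kind, a benzene ring joined to it through an ether oxygen, and a morpholine ring at the far end of an alkene chain on the benzene ring.

`C[C@H](O)[C@H]1O[C@@H](Oc2ccc(/C=[C:1](/[C:4]([N:3]3[CH2:2]COC[CH2:5]3)=[O:6])[CH3:7])cc2O)[C@@H](O)[C@@H]1O`

Reading the labels, the alkene carbon C1 carries the methyl C7 and the carbonyl carbon C4, and C4 carries O6 and bonds to the ring nitrogen N3, whose ring neighbours are C2 and C5. The moving part is C4-N3. No bond forms or breaks: this is a turn around the carbon-nitrogen bond in a tertiary amide. We want the barrier, and we take a forecast to the board before opening the calculation. Both geometries and energies come from a neural network potential, OrbMol v2.

The forecaster saw the drawing, the kind of step and a note on the starting form, and no number. It reasoned that the turn about C4-N3 broke the feed of the nitrogen lone pair into the carbonyl, with the morpholine ring standing roughly perpendicular to the amide plane and N3 going pyramidal at the saddle point. It placed the barrier below that of a simple dialkyl acetamide, as the ring oxygen pulled electron density away through the sigma framework and left N3 a poorer donor. The alkene at C1 competed for the carbonyl, it judged, but only weakly, as the methyl C7 pressed against C2 and C5 and pushed the alkene out of the amide plane. That same crowding raised the form before the turn more than the saddle point, which lowered the barrier further. With a ring symmetric apart from remote chirality, it took the forms before and after the turn as almost equal and gave the distant sugar and phenol no role. It also pictured C4-N3 stretching toward a single bond to a pyramidal nitrogen at the transition state.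

Barriers start from the starting form, as gas-phase electronic energy. We find a barrier of 12.4 kcal/mol. The path started from one starting conformer. On the barrier the forecaster named 13.5 kcal/mol, which is 1.1 kcal/mol too high. The end minus the start is -0.9 kcal/mol, too little to call one the lower. Just one of the two paths over the top was computed.

Now we go to the board for the geometry. C4-N3 measures 1.44 Å in the transition structure, against 1.36 Å before the turn and 1.37 Å after the turn. For the axis at the transition state the guess, 1.44 Å, equals what was computed. Next we walk around the nitrogen. The total of the bond angles around N3 goes from 359° before the turn to about 330° at the saddle point and to 358° after the turn. At the saddle point the torsion O6-C4-N3-C5 comes to 61°; it is about 170° before the turn and about 0° after the turn. The torsion O6-C4-N3-C2 reads -61° in the transition state, against about 0° before the turn and about 160° after the turn. At the transition state both groups on N3 lean toward O6, one on each face of the carbonyl plane. The side of O6 is held by C2 before the turn and by C5 after the turn. C4-O6 measures 1.21 Å in the transition structure, against 1.22 Å before the turn and 1.22 Å after the turn. Then we follow the alkene end of the molecule. At the transition state the departure from flat about C1-C4 comes to about 5°; it is about 80° before the turn and about 50° after the turn, and the group joined through C1-C4 turns as well. We keep one note beside all these numbers. OrbMol v2 was fitted to ωB97M-V/def2-TZVPD.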